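`CO[C:7]([O:6][CH2:4][C:1](c1cccc(F)c1)=[CH2:9])=[S:5]>>CO[C:7](=[O:6])[S:5][CH2:9][C:1](c1cccc(F)c1)=[CH2:4]`

`CO[C:7]([O:6][CH2:4][C:1](c1ccccc1F)=[CH2:9])=[S:5]>>CO[C:7](=[O:6])[S:5][CH2:9][C:1](c1ccccc1F)=[CH2:4]`

Read from left to right, both reactions drawn here are of one class: each is a [3,3] rearrangement of an O-allylic thiono compound to the S-allylic thiolo compound, drawn as one step.

The 3-fluorophenyl member and the 2-fluorophenyl member share the same reacting framework. The carbon C7 carries a methoxy group, a double bond to the sulfur S5 and a single bond to the oxygen O6. From O6, the methylene carbon C4 leads to C1, and C1 has a double bond to the terminal methylene carbon C9. Each starting molecule is an allylic chain held through O6 to a carbon bearing sulfur.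

In both members, a new bond forms at S5-C9 and the bond O6-C4 breaks. As drawn, C7-O6 rises to a double bond and S5-C7 drops to a single bond. At the other end of the chain, C4-C1 rises to a double bond and C1-C9 drops to a single bond.

The one change between the members is the place of a fluorine atom on the phenyl ring attached to C1. C1 keeps its three neighbours and stands next to C4 and C9, the atoms that lose and gain a bond. In the 3-fluorophenyl member, the fluorine sits two bonds from the ring carbon attached to C1. In the 2-fluorophenyl member, it sits on the ring carbon directly beside that one.

Each product keeps the methoxy group on C7, which is now a carbonyl carbon with O6 as its oxygen. S5 links C7 to C9, C9 is a methylene carbon singly bonded to C1, and C4 is the terminal methylene carbon of the double bond to C1.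

The kind of energy and the medium stay the same throughout: electronic energy, in the gas phase; a barrier means, for both members, the height above the reactant at its lowest located minimum; both levels use one set of geometries, optimised at B3LYP-D3(BJ)/def2-SVP; a gap is called only where it is larger than 1.0 kcal/mol.

For the 3-fluorophenyl member the barrier at B3LYP/def2-SVP is 26.2 kcal/mol, for the 2-fluorophenyl member it is 27.3 kcal/mol: the two lie 1.1 kcal/mol apart, and the 3-fluorophenyl member has the lower barrier.

The barriers at B3LYP-D3(BJ)/def2-SVP are 23.7 kcal/mol for the 3-fluorophenyl member and 24.0 kcal/mol for the 2-fluorophenyl member; at 0.3 kcal/mol apart the two are too close to call.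

From B3LYP/def2-SVP to B3LYP-D3(BJ)/def2-SVP the 3-fluorophenyl member's barrier moves by -2.5 kcal/mol and the 2-fluorophenyl member's by -3.3 kcal/mol; with its sign, as the 2-fluorophenyl member's barrier less the 3-fluorophenyl member's, the gap reads +1.1 kcal/mol and then +0.3 kcal/mol: a move of 0.8 kcal/mol.

Taking the counted pairs of the class together, 143 pairs of 121 reactions, a barrier's move has a median size of 2.5 kcal/mol, a gap's move one of 0.8 kcal/mol, and eight of ten gaps move by no more than 1.6 kcal/mol; of the 77 pairs whose gap is called at B3LYP/def2-SVP, the order at B3LYP-D3(BJ)/def2-SVP is the same in 55, the reverse in 3 and too close to call in 19; this pair is one of those counted.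

When a further pair of the class is taken up, the gap at B3LYP/def2-SVP stands for the gap at B3LYP-D3(BJ)/def2-SVP, give or take 1.6 kcal/mol in eight cases of ten; against a gap's 0.8 kcal/mol, a barrier's own median move is 2.5 kcal/mol: twice as much or more; how true either level is lies outside these numbers.

Worked on this pair: a move of 0.8 kcal/mol, within the allowance of 1.6 kcal/mol; the order of the two is called at B3LYP/def2-SVP and too close to call at B3LYP-D3(BJ)/def2-SVP.

How often such an estimate holds was counted on some computed cases of the class; for further cases it may hold less often.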